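`O[CH:8]=[O:4].O[CH:1]=[O:3]`

The two reactants are the same molecule, `O=CO`, drawn twice with different labels. In the one, the carbonyl carbon C8 carries a hydrogen, a hydroxy group and the doubly bonded oxygen O4. In the other, C1 carries the same three neighbours, its carbonyl oxygen being O3. The product `O[C@H:8]1[O:4][C@@H:1](O)[O:3]1` is a ring of four atoms in which carbon and oxygen alternate, and each ring carbon keeps its hydrogen and its hydroxy group. Two bonds must be made to reach it: C8-O3 forms and O4-C1 forms. Within each partner the carbonyl bond is drawn double at the start and single in the ring: C8-O4 drops to a single bond, and C1-O3 drops to a single bond. The reacting atoms themselves make up the ring of four atoms at the transition state.

A forecast made from the structures alone is worth recording ahead of the numbers. The forecaster reasoned that a direct, even closure of two double bonds to a four-membered ring would be electronically disfavoured. It reasoned that one carbonyl oxygen should therefore attack the carbonyl carbon of the partner as a nucleophile, with opposite charges expected to build up on the two oxygens. The forecaster thought that the hydroxy groups would support this charge separation. One new bond was expected to be largely made while the other would still be long, and the second closure was expected to come afterwards with no separate minimum in between. The forecaster argued that the barrier should be high because two pi bonds would be given up for two single bonds in a small ring. It judged that the transition state should count as central overall.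

Two conventions are needed for what comes next: barriers are counted from the complex of the two partners; unless something else is named they are given in electronic energy, in the gas phase, at B3LYP-D3(BJ)/def2-SVP, and by bond order is meant the Wiberg bond order in the IAO basis, by charge the IAO charge.

The path can now be taken from the reactant end, and the thing to look at is the pair of carbon-oxygen contacts across the gap between the partners. In the calculation, 4% into the stretch of the path in which the bonds change, the electronic energy at B3LYP-D3(BJ)/def2-SVP in the gas phase stands at 20.5 kcal/mol above the complex of the two partners; C8-O3 is 2.18 Å long (bond order 0.06), O4-C1 is 2.18 Å long (0.06). The next place to look is close to the top of the profile, again at the same two contacts side by side. There, 49% into that stretch the energy stands at 46.8 kcal/mol; C8-O3 is 1.84 Å long (bond order 0.36), O4-C1 is 1.84 Å long (0.36).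

On the sequence of the two new bonds, the blind forecast that C8-O3 would change before O4-C1 along the path does not hold: along the path C8-O3 and O4-C1 change together. On the form of the path, the forecast that the path would run in two stages does not hold: the path has a single stage. Where does the saddle point stand within the bond changes? In the calculation, the transition state lies at 54% of the stretch of the path in which the bonds change, and the blind forecast that the transition state would be central holds: judged by how far the bond changes have come, the transition state is central.

There remains the height of the climb. The calculation gives a 47.3 kcal/mol barrier in electronic energy above the complex of the two partners at B3LYP-D3(BJ)/def2-SVP in the gas phase. A single-point energy on the same geometries gives a 44.7 kcal/mol barrier in electronic energy above the complex of the two partners at ωB97M-V/def2-TZVP//B3LYP-D3(BJ)/def2-SVP in the gas phase. As to the height, the blind forecast of 45.0 kcal/mol for the barrier in electronic energy above the complex of the two partners at B3LYP-D3(BJ)/def2-SVP in the gas phase came out 2.3 kcal/mol too low.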